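The step as drawn is `Fc1c(F)c(F)c(-[c:9]2cc[c:11]([O:10][CH2:1][CH:3]=[CH2:4])[cH:8][cH:7]2)c(F)c1F>>Fc1c(F)c(F)c([C:9]2=[CH:7][C@H:8]([CH2:4][CH:3]=[CH2:1])[C:11](=[O:10])C=C2)c(F)c1F`. In the reactant a six-membered carbon ring carries two groups, opposite each other. C11 bears the oxygen O10, and O10 bears an allyl chain through its methylene end C1; along the chain come C3 and then the terminal methylene C4, with a double bond between C3 and C4. C9, across the ring from C11, bears the pentafluorophenyl group. C8 stands next to C11 and carries a hydrogen, and C7 stands between C8 and C9 and carries a hydrogen too.

Which bonds are made and lost? In the product C4 is bonded to C8, and O10 has no bond to C1. So C8-C4 forms and O10-C1 breaks: the allyl chain has passed from the oxygen to the ring carbon next door. C8 keeps its hydrogen and now bears the chain as well. It is a stereocentre in the product as drawn.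

What becomes of the chain? It now hangs from the ring by the end that was terminal. C3-C4 drops to a single bond, C1-C3 rises to a double bond, and C1 is the terminal methylene of the product.

What becomes of the ring? C11-O10 rises to a double bond, which gives a ketone. C8-C11 drops to a single bond, and so does C8-C7, while C7-C9 rises to a double bond. The product is thus a cyclohexadienone, and the pentafluorophenyl group stays on C9.

How are these changes joined? At the saddle point C8, C4, C3, C1, O10 and C11 form a ring of six atoms with a boat shape, and C8-C7 and C7-C9 lie outside that ring. All eight changes belong to the same step.

How high is the barrier to it?

Energies are electronic, at B3LYP-D3(BJ)/def2-SVP; the barrier is counted from the minimum at the reactant end of the path; each number in a solvent rests on single points at the gas-phase geometries and is set against the gas phase; 0.5 kcal/mol or less counts as about the same. Over this saddle point the calculation finds a barrier of 37.3 kcal/mol in the gas phase.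

In acetonitrile the conductor-like model lowers the barrier by 2.2 kcal/mol and SMD lowers it by 1.7 kcal/mol. In toluene the conductor-like model lowers the barrier by 1.1 kcal/mol and SMD lowers it by 0.8 kcal/mol. Acetonitrile leaves the barrier 1.1 kcal/mol below where toluene leaves it, both in the conductor-like model.

By charge is meant the IAO charge. The labelled atoms are C1, C3 and C4 of the allyl chain, the oxygen O10, and C7, C8, C9 and C11 of the ring, and the bonds that change at them are C8-C4, O10-C1, C11-O10, C1-C3, C8-C11, C3-C4, C8-C7 and C7-C9. At the transition state the labelled atoms bear 0.19 e more charge, signs aside, than at the reactant end of the path. Take 100 steps computed alike whose labelled atoms bear over 0.10 e more charge, signs aside, at the transition state: acetonitrile in the conductor-like model lowers the barrier in 73 of them, leaves it about the same in 20 and raises it in 7; this step is among the 73 with the lower barrier; in SMD acetonitrile lowers this step's barrier.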